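Which groups sit on or next to the reacting atoms in `C/[N+:8]([CH2-:7])=[CH:2]\C#N.CO[CH:4]=[CH2:3]>>CO[C@H:4]1[CH2:7][N:8](C)[C@@H:2](C#N)[CH2:3]1`? In the first molecule, `[CH2-:7]/[N+:8](C)=[CH:2]/C#N`, N8 carries a methyl group and a formal positive charge. It is bonded to C7, a methylene carbon with a formal negative charge, and doubly bonded to C2, which bears a hydrogen and a cyano group. In the second molecule, `[CH2:3]=[CH:4]OC`, C4 bears a hydrogen and a methoxy group, and C3, the other carbon of the double bond, is a terminal methylene.

The step drawn here, read from left to right, is a 1,3-dipolar cycloaddition of an azomethine ylide to an alkene.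

Which bonds change between the labelled atoms? Two bonds form: C2-C3 joins the cyano-bearing carbon to the methylene end of the alkene, and C7-C4 joins the ylide's methylene carbon to the methoxy-bearing carbon. C3-C4 and C2-N8 each drop to a single bond.

What is new in the product, `CO[C@@H:4]1[CH2:3][C@H:2](C#N)[N:8](C)[CH2:7]1`? It has a saturated five-membered ring containing one nitrogen. N8 is now a neutral amine nitrogen, C3 and C7 are ring methylenes, and C2 and C4 are stereocentres, with the configurations as drawn.

Geometries from B3LYP-D3(BJ)/def2-SVP; on them electronic energies in the gas phase, barriers from the separated molecules. From B3LYP-D3(BJ)/def2-SVP to B3LYP-D3(BJ)/def2-TZVP this step's barrier goes from 4.6 kcal/mol to 7.8 kcal/mol: by +3.2 kcal/mol. The 61 steps of its class computed alike show +3.4 kcal/mol in the median for that change, eight of ten between +2.9 kcal/mol and +4.0 kcal/mol: this step lies inside that span. What carries over to a next step computed alike is the barrier at B3LYP-D3(BJ)/def2-SVP plus the class's median, with an allowance of 0.6 kcal/mol, as an estimate of the barrier at B3LYP-D3(BJ)/def2-TZVP: in the class itself that held for eight of ten or more of the steps. Taken as it is, this step's barrier at B3LYP-D3(BJ)/def2-SVP misses the one at B3LYP-D3(BJ)/def2-TZVP by 3.2 kcal/mol; the class's median added gives a sum of 8.0 kcal/mol, 0.2 kcal/mol away: within the allowance. This step is itself among the 61 steps counted.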